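Step to work through: `O=C(c1cc(-c2ccc([N+](=O)[O-])cc2)[nH]n1)[N:8](CCO)[CH2:9]CO.O=C1c2ccccc2C(=O)[N:5]1[O:6]>>O=C(c1cc(-c2ccc([N+](=O)[O-])cc2)[nH]n1)[N:8](CCO)[CH:9]CO.O=C1c2ccccc2C(=O)[N:5]1[OH:6]`.

Begin with the neighbours of the reacting atoms. C9 carries H9 and is bonded to the amide nitrogen N8, and its other carbon neighbour is a hydroxymethyl group. N8 also bears the carbonyl attached to the pyrazole ring, plus a second hydroxyethyl arm. On the phthalimide oxyl, O6 is the radical oxygen, bonded to N5, and N5 sits between the two carbonyl groups of the ring.

As drawn, C9-H9 breaks and H9-O6 forms, so H9 moves from C9 to O6. In the product, C9 is a carbon radical and O6 carries the former H9. Read left to right, the step is a hydrogen atom transfer to the phthalimide N-oxyl radical.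

What should the structures alone suggest? The forecaster reasoned that the nitrogen lone pair should stabilise the developing radical on C9, though its delocalisation into the amide carbonyl should weaken that help. The forecaster thought the pull of the hydroxyl oxygen would slightly disfavour attack by the oxyl. The forecaster judged the oxyl to be electrophilic, and it reasoned that donation from the nitrogen side should keep the barrier down. The forecaster argued that the breaking carbon-hydrogen bond should be somewhat stronger than the forming oxygen-hydrogen bond, because the hydroxy imide bond would be relatively weak. It reasoned that the step should therefore be mildly uphill, and it expected a transition state that would be a little late. The forecaster expected H9 past the midpoint. It reasoned that H9-O6 should be the shorter of the two distances, because an oxygen-hydrogen bond should be intrinsically shorter.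

Now the geometry. The optimised saddle point has 1.28 Å for H9-O6 and 1.28 Å for C9-H9. The forecast of 1.22 Å for H9-O6 is 0.06 Å shorter than the calculated value. On the carbon side, the guess of 1.29 Å for C9-H9 is 0.01 Å longer than the calculated value.

The neighbours of the reacting atoms deserve a look too. On the substrate side the computation gives an N8-C9 length of 1.47 Å in the path's first minimum, N8-C9 at 1.41 Å in the transition state and N8-C9 at 1.38 Å in the path's last minimum. The oxyl side shows N5-O6 measuring 1.25 Å at the path's reactant end, N5-O6 at 1.32 Å in the transition structure and N5-O6 at 1.36 Å at the product end of the path.

Next question: how high?

Structures and energies come from a neural network potential named OrbMol v2. The potential imitates ωB97M-V with def2-TZVPD. A small network taught on similar steps at the potential's target DFT level corrected the electronic energies. Numbers mean gas-phase free energy (low modes after Grimme, at 298 K and 1 atm), counted from the two partners' complex.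

The step costs a 22.1 kcal/mol barrier. The blind guess of 14.0 kcal/mol for the barrier lies 8.1 kcal/mol under the calculated value. The step closes with a 7.7 kcal/mol reaction energy from the first minimum to the last, with the products still together as one complex. One arrangement and conformer of the partners was followed, and a lower one is not ruled out. Not drawn is a hydrogen bond at the end, from the former H9 to a hydroxyl oxygen (two bonds from C9). A hydrogen bond that is not drawn joins a hydroxyl hydrogen that stays on its atom to a carbonyl oxygen (two bonds from N5) at all three points. Thermal terms stem from the uncorrected potential.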